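How high is the barrier for this step, you ask? Before any figure, let us read the drawing together. `CCc1noc(-c2cc([C:4](C)=[O:3])cs2)n1.[IrH+:7]<-1<-2<-3<-45(<-[NH:6](C)CC[O:5]5)<-[c]5([c-]1(C)[c]2([c]3([c]45C)C)C)C>>CCc1noc(-c2cc([C@@H:4](C)[OH:3])cs2)n1.[Ir+:7]<-1<-2<-3<-45([O:5]CC[N:6]5C)<-[c-]5(C)[c]1(C)[c]4(C)[c]2(C)[c]35C`. One partner is a ketone: a thiophene ring carries an oxadiazole ring with an ethyl group, and another carbon of the thiophene carries an acetyl group built from C4, O3 and a methyl group. The other partner is an iridium complex. Both energies and geometries stem from OrbMol v2 (a neural network potential). In the starting complex Ir7 holds pentamethylcyclopentadienyl and an amino alkoxide. In that amino alkoxide, N6 bears a methyl group, an ethylene chain links N6 to O5, and the chain closes a ring through Ir7. In kind, the step is a transfer of two hydrogens, one from iridium and one from nitrogen, to a carbonyl group. As drawn, C4-H7 and O3-H6 form, and Ir7-H7 and N6-H6 break. Read along to the end of the drawing: the acetyl group has become a secondary alcohol on a stereocentre, and N6 sits on Ir7 as an amido nitrogen, still holding its methyl group and the ethylene chain. The thiophene and oxadiazole rings stay as they were.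

The drawing leaves some questions open. What charge does the complex carry? The charges drawn on the metal and on its ring cancel, and the complex is neutral. Do the partners drift apart on either side of the step? At the start and at the end the two drawn molecules make up one complex. Which way round do they meet? The aromatic ring on C4 faces the ring ligand of Ir7, and the opposite arrangement was not computed.

Now for the shape, beginning with the hydride. Ir7-H7 passes from 1.60 Å at the start to 1.95 Å at the saddle point. C4-H7 is 1.22 Å at the saddle and 1.10 Å at the end. The angle Ir7-H7-C4 measures 155° at the transition state. Then comes the proton. N6-H6 is 1.02 Å at the start and 1.13 Å in the transition state. O3-H6 is 0.98 Å at the end. How far has each hydrogen travelled at the top of the climb? The hydride still bridges metal and carbon at the transition state, nearer to carbon, while the proton is on the move. The heavy atoms take part as well. At the transition state O3-C4 comes to 1.32 Å; it is 1.22 Å at the start and 1.41 Å at the end. At the saddle point Ir7-N6 comes to 2.11 Å; it is 2.16 Å at the start and 1.97 Å at the end. Ir7-O5 measures 2.00 Å at the saddle point, against 2.06 Å at the start and 1.96 Å at the end.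

Last come the energies, which answer your question. OrbMol v2 aims to copy ωB97M-V/def2-TZVPD; a small network taught at that level on similar steps corrected the electronic energies. The saddle-point length of O3-H6 is left out, as the method fixes it less well. Counting starts at the starting form, in gas-phase electronic energy. From that zero, the step takes a climb of 16.9 kcal/mol to the saddle point. The barrier is counted from one conformer and arrangement of the partners, and a lower one may exist. The same saddle point asks 15.5 kcal/mol for the reverse step. The second minimum sits 1.4 kcal/mol above the first. Zero-point energy is left out of the electronic energies.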